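The bonds that form and break are the first thing to read off this step: `[CuH:1]<-1(<-[CH:3](=[CH2:4]1)CC(=O)NCC[C@H]1C[C@H](c2ccccc2)Cc2c1cc(OC)cc2)<-[C:2]1N(CCN1c1c(C)cc(cc1C)C)c1c(cc(C)cc1C)C>>[Cu:1](<-[C:2]1N(c2c(cc(cc2C)C)C)CCN1c1c(C)cc(C)cc1C)[C@@H:3]([CH3:4])CC(NCC[C@H]1C[C@H](c2ccccc2)Cc2ccc(OC)cc21)=O`. In the drawing C4-H1 forms while Cu1-H1 and Cu1-C4 break. The step is the shift of a hydride from copper to the end carbon of a bound alkene. At the start Cu1 holds H1 and, side-on, the alkene C3-C4, and C3 carries a chain with an amide that ends in a fused ring system bearing phenyl and methoxy groups. The ligands on Cu1 at the start include a dimesityl imidazolidinylidene carbene. At the end Cu1 stays on C2 and holds C3 as an alkyl carbon, while C4 has become a methyl group and C3 a new stereocentre. The stereocentres in the ring system stay as drawn. Both energies and geometries were produced by a neural network potential, OrbMol v2; OrbMol v2 approximates ωB97M-V/def2-TZVPD, and a small network trained at this level on like steps corrected geometries and energies alike. Which alkene carbon takes the hydrogen, and what settled that? The drawing fixed the direction of addition, the calculation did not choose it, and the direction with Cu1 on C4 is not covered here. Does the hydride meet another group of the molecule before the alkene? Whether the hydride would take another group of the molecule first was not examined. Which spin state applies? All three points were calculated with paired spins, as a singlet. What does H1 do along the path? In the first minimum Cu1-H1 is 1.57 Å, at the saddle point 1.61 Å, and at the transition state C4-H1 stands at 1.57 Å. How do the other bonds around the metal respond while H1 travels? Cu1-C4 is 2.06 Å in the first minimum and 2.02 Å at the saddle point. C3-C4 is 1.38 Å in the first minimum and 1.45 Å at the saddle point. At the saddle point Cu1-C2 comes to 1.90 Å. Bond lengths at the end are left out, as too few were checked. Gas-phase electronic energy is meant, counted from the first minimum. The forward path crosses a 16.0 kcal/mol barrier. The path began from a single initial conformer. The end lies 20.9 kcal/mol below the start, and the profile carries a return barrier of 36.9 kcal/mol. Zero-point energy is missing from the electronic energies, while a hydrogen moves in this step.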